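In `C[Si:9](C)(C)[N:6](c1ccc(F)cc1)[CH:2]=[O:7]>>C[Si:9](C)(C)[O:7]/[CH:2]=[N:6]/c1ccc(F)cc1`, the starting molecule is a formamide whose nitrogen, N6, carries three groups: a trimethylsilyl group through Si9, a phenyl ring with fluorine para to the nitrogen, and the formyl group through C2. Next to N6, C2 bears one hydrogen and is drawn with a double bond to O7. Si9 bears three methyl groups, and N6 is its fourth substituent. O7 has C2 as its one neighbour and carries no group of its own. The four atoms Si9, N6, C2 and O7 form an open chain, with silicon at one end and oxygen at the other. The reaction has one molecule on each side of the arrow, and the two are isomers. The silyl group travels from nitrogen to oxygen along this chain: Si9-N6 breaks and Si9-O7 forms, which leaves O7 bearing silicon and N6 bearing the aryl ring as its one single-bonded substituent. In the same step, N6-C2 rises to a double bond and C2-O7 drops to a single bond. This reaction's class has a card (a summary in numbers, counted over reactions of one class), which rests on 31 reactions of our own computing; each is, as drawn, a 1,3-shift of a silyl group from nitrogen to oxygen; they all start from a carboxamide with a silyl group on nitrogen; they have 12 to 18 non-hydrogen atoms in all. Measured from the minimum at the reactant end of the path, every barrier here is an electronic energy at ωB97M-V/def2-TZVP//B3LYP-D3(BJ)/def2-SVP in the gas phase. Eight of ten barriers of the card lie between 12.9 kcal/mol and 20.1 kcal/mol; the median is 18.5 kcal/mol. With each member left out in turn, the median of the others misses its barrier by 2.6 kcal/mol on the mean and comes within two kcal/mol for 55% of them. For this reaction the estimate, the median of the other members, is 18.3 kcal/mol. 18.8 kcal/mol is the barrier from this reaction's own calculation. Among the card's barriers this one lies inside the span that holds eight of ten. Estimate and calculation lie 0.5 kcal/mol apart, the estimate too low; on the mean the card errs by 2.6 kcal/mol, so this miss is the smaller. At the saddle point, Si9-O7 measures 1.99 Å to 2.06 Å in eight of ten of the card's reactions, 2.04 Å by the card's estimate and 2.04 Å in the calculation; Si9-N6 measures 2.02 Å to 2.11 Å in eight of ten of the card's reactions, 2.08 Å by the card's estimate and 2.09 Å in the calculation.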